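`C[O:8][CH:5](C)[C:2](C)(C)[CH:1]=O`

A: The ring in which the bonds change has four atoms, C1, C2, O8 and C5, and the reaction is `C[O:8][CH:5](C)[C:2](C)(C)[CH:1]=O>>C[O:8][C:2](C)(C)[CH:5](C)[CH:1]=O`.

B: Read the left side for me. What hangs on each of those atoms?

A: C1 is the aldehyde carbon, joined to C2. C2 also carries two methyl groups. C5 is joined to C2 and carries a hydrogen, a methyl group and the methoxy oxygen O8.

B: And the right side?

A: O8 is bonded to C2 there, along with the two methyl groups, and C1 is bonded to C5, along with its methyl group and its hydrogen. C2 and C5 stay joined on both sides.

B: So which bonds are lost and which are new?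

A: C2-C1 breaks and C5-O8 breaks. C5-C1 forms and C2-O8 forms. Two bonds break and two form. The aldehyde group and the methoxy group trade places between C2 and C5.

B: Where does the transition state lie on the way from one structure to the other?

A: The transition state comes at 48% of the stretch of the path in which the bonds change. What follows is electronic energy at B3LYP-D3(BJ)/def2-SVP in the gas phase wherever nothing else is named, with each barrier counted from the minimum at the reactant end of the path. And by bond order is meant the Wiberg bond order in the IAO basis.

B: At that saddle point, how do C5-C1, C2-O8, C2-C1 and C5-O8 stand?

A: 48% into the stretch of the path in which the bonds change, the electronic energy at B3LYP-D3(BJ)/def2-SVP in the gas phase stands at 90.2 kcal/mol above the minimum at the reactant end of the path; C5-C1 is 2.11 Å long (bond order 0.32), C2-O8 is 2.23 Å long (0.19), C2-C1 is 2.20 Å long (0.26), C5-O8 is 2.13 Å long (0.23).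

B: How high is the barrier to that arrangement of C1, C2, O8 and C5?

A: The calculation has a barrier of 90.2 kcal/mol in electronic energy above the minimum at the reactant end of the path at B3LYP-D3(BJ)/def2-SVP in the gas phase. Right beside it stands a barrier of 96.7 kcal/mol in electronic energy above the minimum at the reactant end of the path at ωB97M-V/def2-TZVP//B3LYP-D3(BJ)/def2-SVP in the gas phase.

B: Do C2-C1, C5-O8, C5-C1 and C2-O8 change together or one after the other?

A: Along the path C5-O8 and C2-C1 change together, and along the path C5-C1 lags behind C5-O8. At O8, along the path C5-O8 changes before C2-O8. Along the path C2-O8 lags behind C2-C1. The path runs in one stage.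

B: Where along the path do the two breaking bonds, C5-O8 and C2-C1, reach the midpoint of their change?

A: C5-O8 is half changed at 35% of the stretch of the path in which the bonds change, and C2-C1 is half changed at 36% of that stretch.

B: Then what of the two new bonds, C5-C1 and C2-O8, further on?

A: 75% into the stretch of the path in which the bonds change, the electronic energy at B3LYP-D3(BJ)/def2-SVP in the gas phase stands at 59.6 kcal/mol above the minimum at the reactant end of the path; C5-C1 is 1.79 Å long (bond order 0.78), C2-O8 is 2.04 Å long (0.58), C2-C1 is 2.36 Å long (0.04), C5-O8 is 2.37 Å long (0.02). At 75% of that stretch the path is not yet at its end: the energy there lies 60.5 kcal/mol above the minimum at the product end of the path. The step has a reaction energy in electronic energy between the minima at the two ends of the path at B3LYP-D3(BJ)/def2-SVP in the gas phase that comes to -0.9 kcal/mol.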